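In `C[C:7]#[N+:9][C-:10](c1cc(F)cc(F)c1)[CH:6]=[C:4](C)[CH3:8]>>C/[CH:7]=[N:9]/[C:10](c1cc(F)cc(F)c1)=[CH:6]\[C:4](C)=[CH2:8]`, C7 carries a methyl group, and C10 carries a phenyl ring with fluorine at both meta positions. C6 bears one hydrogen. C4 bears two methyl groups, and one of them is C8, with H8 among its hydrogens.

The step drawn here, read from left to right, is a [1,6] shift of hydrogen from a methyl group, cis to the dipole on the far carbon of the vinyl group, to the nitrile carbon of a C-vinyl nitrile ylide, giving a 2-azatriene.

What is each molecule? The reactant has a chain of six heavy atoms, running C7, N9, C10, C6, C4, C8. C7 is triply bonded to N9, which carries the formal positive charge, and C10 carries the formal negative charge. C6 and C4 share the double bond of the vinyl group. The product has no formal charges, and the same chain holds three double bonds: one from C7 to N9, one from C10 to C6 and one from C4 to C8.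

Which bonds change? H8 passes from C8 to C7: H8-C8 breaks and H8-C7 forms. C8-C4 rises to a double bond, C4-C6 drops to a single bond, and C6-C10 rises to a double bond. The triple bond at the nitrile carbon is drawn as a double bond in the product.

What stands at the two ends of the shift? C8 holds three hydrogens in the reactant and two in the product, where it is a methylene end. C7 holds no hydrogen in the reactant. In the product it holds H8 beside its methyl group.

Each barrier stands above the reactant at its lowest located minimum; nothing was optimised in a solvent model: the gas-phase geometries are kept, and the energy in such a model is computed on them as they are; all barriers rest on electronic energies from B3LYP-D3(BJ)/def2-SVP. For this step a barrier of 11.6 kcal/mol in a conductor-like polarizable continuum model of acetonitrile stands beside one of 12.1 kcal/mol in the SMD (solvation model based on density) continuum model of acetonitrile; the shift with the change of model is +0.5 kcal/mol. Taking the 166 counted steps of the class together, the barrier shifts by a median of +0.6 kcal/mol, in eight of ten steps by +0.5 kcal/mol to +0.8 kcal/mol; this step is one of the counted; it lies at the lower edge of that span. Where a further step of this class comes in, the barrier in the conductor-like model of acetonitrile plus 0.6 kcal/mol serves as the estimate of the one in the SMD model of acetonitrile; that estimate has a margin of 0.2 kcal/mol, the span's greatest distance from the median; the margin tells how well the one model's barrier can stand in for the other's, nothing on either model's accuracy. Taking this step as the case, 11.6 kcal/mol plus 0.6 kcal/mol is 12.2 kcal/mol, and the calculation in the SMD model of acetonitrile has 12.1 kcal/mol; the two lie 0.1 kcal/mol apart, inside the margin; with nothing added the gap would be 0.5 kcal/mol.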